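`CC(c1cc[c:4]([Br:3])cc1)(n1ccnc1)n1ccnc1.[Cu:1]<-1(<-[n]2ccccc2-c2[n]1cccc2)[N:2]1CCCC1=O`

Look first at the organic partner, an aryl bromide in which Br3 is bound to C4 of a benzene ring, while the ring carbon opposite C4 bears a quaternary carbon with a methyl group and a pair of imidazolyl rings attached through nitrogen. Here it meets copper bipyridine pyrrolidinonate: `CC(c1cc[c:4]([Br:3])cc1)(n1ccnc1)n1ccnc1.[Cu:1]<-1(<-[n]2ccccc2-c2[n]1cccc2)[N:2]1CCCC1=O>>[Cu:1]<-1(<-[n]2ccccc2-c2[n]1cccc2)([c:4]1ccc(cc1)C(n1cncc1)(n1cncc1)C)([N:2]1CCCC1=O)[Br:3]`. The two drawn molecules lie together as one complex at the start. The aryl halide is not yet bound to Cu1 at the start, and its approach is part of the climb. The ligands on Cu1 at the start include bipyridine and a deprotonated pyrrolidinone. Cu1 holds the bipyridine through both ring nitrogens and the pyrrolidinone through N2, the nitrogen next to the carbonyl carbon, and the drawing keeps both ligands on Cu1 at the end. As the drawing has it, Cu1-C4 and Cu1-Br3 form while C4-Br3 breaks. The imidazolyl rings and the methyl group stay in place on their quaternary carbon. What happens here is the cleavage of an aryl-halogen bond at a neutral copper complex, an oxidative addition. The complex was taken as a singlet throughout. The energies and geometries rest on a neural network potential named OrbMol v2. For your catalytic cycle, this is the step worth watching.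

The forecaster was given the structures, the type of step, the method and a remark on the start, but no number. The forecaster read the metal as a closed-shell, electron-rich copper centre, yet judged that copper held its filled d shell too tightly for this step to come as readily as at palladium or nickel. It took the anionic amidate nitrogen N2 as the key activator, a strong donor able to keep feeding the electron-poor metal, while the bipyridine helped chiefly through its rigid chelate. The para substituent on the ring seemed only mildly withdrawing and the C4-Br3 bond strong, which pointed to a concerted three-centre saddle point and a demanding climb. As the product lay uphill, it pictured a late saddle point, with Cu1-C4 almost formed and C4-Br3 only moderately stretched. It also judged the crowded, high-valent copper product weakly held at its outer ligands, and placed it clearly above the start with little barrier left for the return.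

Now the calculation. OrbMol v2 was fitted to ωB97M-V/def2-TZVPD; a small network trained at this level on like steps corrected the electronic energies. Zero-point energy is left out of the electronic energies. Barriers count from the starting minimum, in gas-phase electronic energy. The climb comes to a barrier of 33.8 kcal/mol. The start is one located arrangement of the partners, in one conformer, which need not be the lowest. The guess for the barrier, 30.0 kcal/mol, was 3.8 kcal/mol too low. Counted from the start, the final form is 25.7 kcal/mol higher. The guess for the end minus the start, 14.0 kcal/mol, came out 11.7 kcal/mol too low. The product form sits behind a barrier that comes to 8.1 kcal/mol for the way back.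

Turn next to the atoms around Cu1. Cu1-N2 is 1.97 Å in the transition state and 1.89 Å in the product form. Cu1-Br3 moves from 2.36 Å at the saddle to 2.35 Å in the product form. At the transition state the angle C4-Cu1-Br3 is 62°, in the product form 94°. At the transition state the angle N2-Cu1-C4 is 100°, in the product form 81°. Cu1-C4 passes from 2.01 Å in the transition structure to 1.89 Å in the product form. The forecast of 1.98 Å for Cu1-C4 in the transition state proved 0.03 Å too short. How far along is the breaking bond at the top of the climb? C4-Br3 goes from 1.90 Å in the reactant form to 2.27 Å in the transition structure and to 3.13 Å in the product form. For C4-Br3 at the saddle the forecast was 2.14 Å, 0.13 Å too short.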